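`C[S:7]CC1CC1.CO[CH2:5][Br:2]`

The bond to make is S7-C5 and the bond to break is C5-Br2, in this reaction: `C[S:7]CC1CC1.CO[CH2:5][Br:2]>>CO[CH2:5][S@@+:7](C)CC1CC1.[Br-:2]`. On the left, S7 is a neutral sulfur carrying a methyl group and a cyclopropylmethyl group. C5 is a methylene carbon sitting between the methoxy oxygen and Br2. On the right, S7 carries three carbon groups and a formal positive charge, and Br2 stands alone as bromide. The step drawn here, read from left to right, is a bimolecular alkylation of a sulfide by an alkyl halide to a sulfonium salt.

When I plan around a step like this, I want one number from it: how high is the barrier? And which barrier, given that one saddle point can be quoted as several different figures, all correct? How far apart do those figures lie?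

Energies are given in electronic energy at ωB97M-V/def2-TZVP//B3LYP-D3(BJ)/ma-def2-SVP (with p functions on hydrogen) in a conductor-like polarizable continuum model of acetonitrile, unless something else is named, and a barrier is counted from the separated molecules; the geometries were optimised in that medium too. The starting figure from the calculation is a barrier in electronic energy above the separated molecules at ωB97M-V/def2-TZVP//B3LYP-D3(BJ)/ma-def2-SVP (with p functions on hydrogen) in a conductor-like polarizable continuum model of acetonitrile that comes to 7.0 kcal/mol.

Now I walk through the kinds of energy one at a time, the way I walk through a cost estimate. Next comes a barrier in electronic energy with zero-point energy above the separated molecules at ωB97M-V/def2-TZVP//B3LYP-D3(BJ)/ma-def2-SVP (with p functions on hydrogen) in a conductor-like polarizable continuum model of acetonitrile that comes to 7.2 kcal/mol. Going from electronic energy to electronic energy with zero-point energy at B3LYP-D3(BJ)/ma-def2-SVP (with p functions on hydrogen) in a conductor-like polarizable continuum model of acetonitrile moves the barrier, counted from the separated molecules, by 0.2 kcal/mol, which counts as about the same. Then comes a barrier in enthalpy above the separated molecules at ωB97M-V/def2-TZVP//B3LYP-D3(BJ)/ma-def2-SVP (with p functions on hydrogen) in a conductor-like polarizable continuum model of acetonitrile that comes to 7.7 kcal/mol. Going from electronic energy to enthalpy at B3LYP-D3(BJ)/ma-def2-SVP (with p functions on hydrogen) in a conductor-like polarizable continuum model of acetonitrile moves the barrier, counted from the separated molecules, by 0.7 kcal/mol, which counts as about the same.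

The free energy of activation is the gap in free energy between the saddle point and the starting molecules, the quantity that a rate constant depends on. The harmonic treatment gives a barrier in free energy (harmonic, 1 atm) above the separated molecules at ωB97M-V/def2-TZVP//B3LYP-D3(BJ)/ma-def2-SVP (with p functions on hydrogen) in a conductor-like polarizable continuum model of acetonitrile that comes to 16.7 kcal/mol. Set against the bare figure, going from electronic energy to free energy (harmonic, 1 atm) at B3LYP-D3(BJ)/ma-def2-SVP (with p functions on hydrogen) in a conductor-like polarizable continuum model of acetonitrile raises the barrier, counted from the separated molecules, by 9.7 kcal/mol. Treating the low modes after Grimme gives a barrier in free energy (low modes after Grimme, 1 atm) above the separated molecules at ωB97M-V/def2-TZVP//B3LYP-D3(BJ)/ma-def2-SVP (with p functions on hydrogen) in a conductor-like polarizable continuum model of acetonitrile that comes to 18.9 kcal/mol. In the same comparison, going from electronic energy to free energy (low modes after Grimme, 1 atm) at B3LYP-D3(BJ)/ma-def2-SVP (with p functions on hydrogen) in a conductor-like polarizable continuum model of acetonitrile raises the barrier, counted from the separated molecules, by 11.9 kcal/mol. Changing the standard state gives a barrier in free energy (harmonic, 1 M) above the separated molecules at ωB97M-V/def2-TZVP//B3LYP-D3(BJ)/ma-def2-SVP (with p functions on hydrogen) in a conductor-like polarizable continuum model of acetonitrile that comes to 14.8 kcal/mol. For the Grimme route, the same change gives a barrier in free energy (low modes after Grimme, 1 M) above the separated molecules at ωB97M-V/def2-TZVP//B3LYP-D3(BJ)/ma-def2-SVP (with p functions on hydrogen) in a conductor-like polarizable continuum model of acetonitrile that comes to 17.0 kcal/mol.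

So far the structures have stayed the same and only the kind of energy has changed. Now I keep the structures and change the method behind the energy. What does each method give for the same saddle point? Keeping the structures of the saddle point and of the minima on both sides as B3LYP-D3(BJ)/ma-def2-SVP (with p functions on hydrogen) gave them, the barrier in electronic energy above the separated molecules in a conductor-like polarizable continuum model of acetonitrile is 2.3 kcal/mol at B3LYP-D3(BJ)/ma-def2-SVP (with p functions on hydrogen), 2.9 kcal/mol at B3LYP-D3(BJ)/def2-TZVP, 6.2 kcal/mol at PBE0-D3(BJ)/def2-TZVP and 7.0 kcal/mol at ωB97M-V/def2-TZVP.

The surroundings come last. How much of the barrier hangs on the medium around the molecules? Going from the gas phase to a conductor-like polarizable continuum model of dichloromethane at B3LYP-D3(BJ)/ma-def2-SVP (with p functions on hydrogen), both on the geometries optimised in a conductor-like polarizable continuum model of acetonitrile, in electronic energy, lowers the barrier, counted from the separated molecules, by 9.9 kcal/mol. Next, going from the gas phase to a conductor-like polarizable continuum model of acetonitrile at B3LYP-D3(BJ)/ma-def2-SVP (with p functions on hydrogen), both on the geometries optimised in a conductor-like polarizable continuum model of acetonitrile, in electronic energy, lowers the barrier, counted from the separated molecules, by 11.2 kcal/mol. And going from the gas phase to a conductor-like polarizable continuum model of water at B3LYP-D3(BJ)/ma-def2-SVP (with p functions on hydrogen), both on the geometries optimised in a conductor-like polarizable continuum model of acetonitrile, in electronic energy, lowers the barrier, counted from the separated molecules, by 11.4 kcal/mol.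

Where does the step lead? The step shows a reaction energy in electronic energy between the minima at the two ends of the path at B3LYP-D3(BJ)/ma-def2-SVP (with p functions on hydrogen) in a conductor-like polarizable continuum model of acetonitrile that comes to -6.5 kcal/mol. It also shows a reaction energy in electronic energy between the minima at the two ends of the path at ωB97M-V/def2-TZVP//B3LYP-D3(BJ)/ma-def2-SVP (with p functions on hydrogen) in a conductor-like polarizable continuum model of acetonitrile that comes to -6.7 kcal/mol.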